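The bonds in play appear in this step: `[Ni:6]([Cl:1])([CH2:2][CH2:3]c1c(S(N2CCCC2)(=O)=O)ccc(c1)-n1ncc(=O)[nH]c1=O)<-[C:4]1N(C(C)=C(C)N1C)C>>[NiH:6]<-1([Cl:1])(<-[CH:3](c2c(ccc(c2)-n2c(=O)[nH]c(=O)cn2)S(=O)(=O)N2CCCC2)=[CH2:2]1)<-[C:4]1N(C(=C(N1C)C)C)C`. As drawn, Ni6-H3 forms while C3-H3 breaks; C3 joins Ni6 as part of the bound alkene. As drawn, the step is a beta-hydride elimination at nickel. At the start Ni6 carries a tetramethyl imidazolylidene carbene and chloride. C4 sits between the nitrogens of a five-membered ring, and the alkyl chain on Ni6 runs from the methylene carbon C2 to C3, which carries H3 and an aryl ring. On that aryl ring, the carbon next to the one bonded to C3 bears a sulfonyl group, whose sulfur is bonded to the nitrogen of a five-membered pyrrolidine ring. The carbon para to the sulfonyl group is bonded to a ring nitrogen of a six-membered triazine-dione. Though it is not drawn, at the start H3 and C3 are already held by Ni6, an agostic contact. Both geometries and energies rest on OrbMol v2, a neural network potential. The complex was taken as a singlet throughout.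

The forecaster had the drawing, the kind of step, the method and a note on the starting form, but no number. The forecaster read the start as a neutral nickel alkyl chloride whose remaining site was filled by the contact with C3-H3. With that contact in place, much of the bond reorganisation seemed already paid for and C3-H3 already stretched, leaving a short slide of H3 onto the metal over a small barrier. The carbene, a strong donor opposite C2, was thought to weaken Ni6-C2 and to keep the metal rich enough in electrons to accept H3 and give back into the forming alkene, while the chloride opposite the agostic site seemed to favour a strong Ni6-H3 bond. The forecaster judged that benzylic C3 gave the new C2-C3 double bond conjugation with the aryl ring, which lowered the cost of the step. The ortho sulfonyl group was taken to make C3-H3 slightly less hydridic and to crowd the metal at a modest penalty, and the distant triazine-dione ring to do little. The forecaster reasoned that breaking a carbon-hydrogen bond and a strong agostic contact was only partly repaid by the metal hydride and the bound alkene, and it expected a slightly uphill step. The saddle was placed late, near the end in energy, with Ni6-H3 almost at its hydride length.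

In the starting form C3-H3 reads 1.22 Å. In the starting form Ni6-C3 reads 2.10 Å. In the starting form Ni6-H3 is 1.61 Å, at the top of the barrier 1.44 Å, in the final form 1.43 Å; on Ni6-H3 at the saddle the forecaster said 1.48 Å, which is 0.04 Å too long. Ni6-C2 moves from 1.88 Å in the starting form to 1.99 Å at the top of the barrier. C2-C3 moves from 1.48 Å through 1.40 Å at the top of the barrier to 1.36 Å. Ni6-Cl1 moves from 2.17 Å in the starting form to 2.23 Å at the top of the barrier and to 2.26 Å in the final form. Ni6-C4 passes from 1.95 Å through 1.91 Å at the top of the barrier to 1.87 Å.

OrbMol v2 imitates ωB97M-V/def2-TZVPD, and a small network trained at this level on like steps corrected the electronic energies. The electronic energies contain no zero-point energy, and a hydrogen moves in this step. Gas-phase electronic energy is meant, counted from the starting minimum, unless noted. The step climbs to a saddle point 3.0 kcal/mol above the start in electronic energy. A single initial conformer lies behind the barrier. For the barrier in electronic energy the guess stood at 6.5 kcal/mol, 3.5 kcal/mol too high. The step ends 1.1 kcal/mol above its start in electronic energy. The guess of 3.5 kcal/mol for the end minus the start in electronic energy lay 2.4 kcal/mol too high. In one direction, forward or back, the barrier lies near the method's error. The same saddle point carries 3.0 kcal/mol as the free energy of activation at 298 K and one atmosphere (low modes treated after Grimme). The free energy of the step at 298 K comes to 0.8 kcal/mol. The thermal terms were taken from the uncorrected potential. At the start C2 stands across Ni6 from C4, at the end the former H3 from Cl1, and no rearranged form was computed. The saddle-point length of C3-H3 is left out, as the method fixes it less well. Just this one step of the cycle was calculated.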